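What stands on the reacting atoms of `[N-:5]=[N+:2]=[O:7].C[C:8]#[C:6]c1cccc(F)c1>>C[c:8]1[n:5][n:2][o:7][c:6]1-c1cccc(F)c1`?

As drawn, from left to right, this step is a 1,3-dipolar cycloaddition of nitrous oxide to an alkyne.

In the alkyne, `C[C:8]#[C:6]c1cccc(F)c1`, C8 carries a methyl group and C6 a phenyl ring with one fluorine in the meta position. The other partner is nitrous oxide, `[N-:5]=[N+:2]=[O:7]`, a chain of three atoms with N2 in the middle, N5 at one end and O7 at the other. Neither N5 nor O7 carries a substituent. N5 bears the formal negative charge and N2 the formal positive charge.

Which atoms are newly joined on the product side? Two bonds form: O7-C6 and N5-C8. O7 is joined to the carbon with the fluorinated phenyl ring, and N5 to the carbon with the methyl group. The two molecules are now one, `C[c:8]1[n:5][n:2][o:7][c:6]1-c1cccc(F)c1`, with a five-membered ring running O7, N2, N5, C8, C6. This product carries no formal charge.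

What of the bonds already present on the left? No bond between two atoms is gone on the product side. C6-C8 is a triple bond in the alkyne and a ring bond in the product. O7-N2 and N2-N5 are both drawn double in nitrous oxide, and both are ring bonds in the product.

Throughout this class two molecules become one; a single level serves throughout, B3LYP-D3(BJ)/def2-SVP in the gas phase, for geometries and harmonic frequencies too; a reaction energy here is the product side's energy less the reactant side's, taken between the separate, relaxed molecules of the two sides; free energies are for ideal gases at 298.15 K, each species at 1 atm. The correction of this step is +16.3 kcal/mol: its reaction energy is -43.6 kcal/mol in electronic energy and -27.3 kcal/mol in free energy. Two molecules end as one, so free motion has turned into vibration: the entropy term alone comes to +14.3 kcal/mol; zero-point energy and thermal enthalpy make up the other +2.0 kcal/mol of the correction. Whatever the class, over 22,021 computed steps in which two molecules become one, the largest with 28 non-hydrogen atoms, +18.1 kcal/mol is the median correction, and from +16.1 kcal/mol to +19.7 kcal/mol lie four in five; where no class is known, add 18.1 kcal/mol to the electronic reaction energy and keep a margin of 2.0 kcal/mol. The margin is too narrow for some kinds of joining, though, whose correction is only about 15 kcal/mol. +15.6 kcal/mol is the median correction of 56 counted steps of this one class; four in five of them lie from +14.5 kcal/mol to +16.6 kcal/mol; the step told here stands inside that range. The reaction energy in free energy of a further step of this class is estimated by its electronic reaction energy plus 15.6 kcal/mol, the margin being 1.1 kcal/mol, as far as that range reaches from the median; a margin here is on the correction alone, not on the reaction energy's own accuracy. For this step the coarser estimate is -25.5 kcal/mol, the computed value -27.3 kcal/mol: 1.8 kcal/mol away, inside the coarser rule's margin of 2.0 kcal/mol. The class's rule on this step: -43.6 kcal/mol plus 15.6 kcal/mol gives -28.0 kcal/mol, 0.7 kcal/mol from the computed -27.3 kcal/mol, inside the class's margin of 1.1 kcal/mol; here the class's rule comes nearer.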